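The forecaster reasoned that this step would be an insertion of carbon monoxide into a carbon-nitrogen single bond, with no metal to help it along. Partner A is `[C-:9]#[O+:4]`, which bears O4 and C9, and partner B is `[H]/N=[CH:3]\[NH:7]N`, which bears C3 and N7. The drawn structures settle what has to change: C9 ends up bonded to C3 and to N7, and the N7-C3 bond is lost. So two bonds form and one breaks. C3 carries a doubly bonded nitrogen as well as N7, and N7 carries a further nitrogen.

The forecaster reasoned that C3 would be electrophilic and that N7 would be a good group to migrate. It expected this help to fall short since carbon monoxide should be a weak nucleophile and a poor electrophile in the same event. The forecaster judged that breaking a strong carbon-nitrogen bond while building two new ones in one tight three-atom arrangement would cost a great deal. It expected C9-C3 to be partly formed at the transition state and N7-C3 to be clearly stretched. The forecaster concluded that bond making and bond breaking would happen together and that the transition state would be central between reactant and product.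

Now the calculation, and the question any chemist planning a route asks: what does this step cost? The level is M06-2X/def2-TZVP//B3LYP-D3(BJ)/def2-SVP in the gas phase and the energies are given in electronic energy, unless something else is named; a barrier is counted from the separated molecules. The path has a single stage, and its saddle point carries a single imaginary frequency of 618i cm-1. The bill has two parts, the work of bending each molecule into shape and the energy between the bent molecules. The electronic distortion energy of partner B at B3LYP-D3(BJ)/def2-SVP in the gas phase, 43.2 kcal/mol, is larger than that of partner A, 1.9 kcal/mol. The 1.9 kcal/mol of electronic energy to distort partner A, the 43.2 kcal/mol of electronic energy to distort partner B and the electronic interaction energy of 18.2 kcal/mol between them add up to the barrier of 63.3 kcal/mol in electronic energy above the separated molecules at B3LYP-D3(BJ)/def2-SVP in the gas phase. The headline figure for the step is a 72.3 kcal/mol barrier in electronic energy above the separated molecules at M06-2X/def2-TZVP//B3LYP-D3(BJ)/def2-SVP in the gas phase. The blind forecast of 48.0 kcal/mol for the barrier in electronic energy above the separated molecules at M06-2X/def2-TZVP//B3LYP-D3(BJ)/def2-SVP in the gas phase came out 24.3 kcal/mol too low.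

Next come the bonds themselves, beginning with the new carbon-carbon bond. The product has C9-C3 at 1.52 Å at the product end of the path, and the optimised saddle point has C9-C3 at 1.58 Å at the transition state. The forecast of 1.95 Å for C9-C3 came out 0.37 Å too long. The bond that has to break starts out with N7-C3 at 1.38 Å at the reactant end of the path and stands at the saddle point with N7-C3 at 1.70 Å at the transition state. The forecast of 1.75 Å for N7-C3 came out 0.05 Å too long, which counts as a hit. For the other new bond, the product has N7-C9 at 1.37 Å at the product end of the path and the saddle point has N7-C9 at 1.77 Å at the transition state. N7-C9 at the transition state, 1.77 Å, is longer than N7-C3, 1.70 Å.

Lengths alone leave open how far each change has gone, so bond orders come in here. By bond order is meant the Wiberg bond order in the IAO basis, by charge the IAO charge, at B3LYP-D3(BJ)/def2-SVP. Taking the carbon-carbon bond, C9-C3 has covered 83% of the way to its product bond order at the transition state. For the other forming bond, N7-C9 has covered 46% of the way to its product bond order. As for the breaking bond, N7-C3 has covered 50% of the way to its product bond order. At the transition state, C9-C3 is further along than N7-C9. The step as a whole has a synchronicity of 0.80 at the transition state. Turning to the frontier orbitals of the two molecules, the gap from the HOMO of partner A to the LUMO of partner B at B3LYP-D3(BJ)/def2-SVP, 11.1 eV, is larger than the gap from the HOMO of partner B to the LUMO of partner A at B3LYP-D3(BJ)/def2-SVP, 5.6 eV. Between the two molecules, partner A has given up 0.03 e of charge at the transition state, and partner B has taken up 0.03 e of charge at the transition state. On average the three forming and breaking bonds stand at 60% of their change in bond order at the transition state. On the place of the saddle point along the path, the blind forecast that the transition state would be central holds: this is a central transition state.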